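`Fc1ccc([C:4]([CH:7]=[CH2:1])=[CH2:3])cc1.C[C:2]#[C:9]C#N`

The carbon chain runs C1, C7, C4, C3, and a fluorophenyl ring stands on C4, next to the methylene end C3. The other methylene end is C1. The alkyne carries a methyl group on C2 and a cyano group on C9. The reaction as drawn is `Fc1ccc([C:4]([CH:7]=[CH2:1])=[CH2:3])cc1.C[C:2]#[C:9]C#N>>C[C:2]1=[C:9](C#N)[CH2:3][C:4](c2ccc(F)cc2)=[CH:7][CH2:1]1`.

The step drawn here, read from left to right, is a Diels-Alder reaction with an alkyne as the dienophile.

Which bonds change? C1-C2 forms and C3-C9 forms. C2-C9 drops to a double bond, C1-C7 and C4-C3 each drop to a single bond, and C7-C4 rises to a double bond. In the transition state the reacting atoms form a ring of six atoms.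

What can be foreseen from these structures? The forecaster reasoned that the cyano group should lower the unoccupied orbital of the alkyne. With one such group and a methyl group on the alkyne, the barrier was expected to sit a bit above that of a simple activated alkene. The forecaster argued that replacing pi bonds by new single bonds should release energy. It reasoned that an alkyne should give back more energy than an alkene. Loss of conjugation in the diene and at the aryl ring was expected to offset this only in part, but the forecaster was mistaken about the aryl ring, which stays conjugated in the product, now with the C7-C4 double bond.

How high is the barrier? Unless something else is named, an energy here is an electronic energy at ωB97M-V/def2-TZVP on geometries from B3LYP-D3(BJ)/def2-SVP in the gas phase and a barrier is counted from the separated molecules. The calculation arrives at a barrier that comes to 20.9 kcal/mol in electronic energy above the separated molecules at ωB97M-V/def2-TZVP//B3LYP-D3(BJ)/def2-SVP in the gas phase. The blind forecast of 25.0 kcal/mol for the barrier in electronic energy above the separated molecules at ωB97M-V/def2-TZVP//B3LYP-D3(BJ)/def2-SVP in the gas phase lies 4.1 kcal/mol over the calculated value.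

What happens to that number as the kind of energy changes? Zero-point vibrations enter next, with a barrier that comes to 22.2 kcal/mol in electronic energy with zero-point energy above the separated molecules at ωB97M-V/def2-TZVP//B3LYP-D3(BJ)/def2-SVP in the gas phase. Enthalpy brings a barrier that comes to 21.6 kcal/mol in enthalpy above the separated molecules at ωB97M-V/def2-TZVP//B3LYP-D3(BJ)/def2-SVP in the gas phase. The step to free energy brings a barrier that comes to 34.2 kcal/mol in free energy (harmonic, 1 atm) above the separated molecules at ωB97M-V/def2-TZVP//B3LYP-D3(BJ)/def2-SVP in the gas phase. A different treatment of the low modes gives a barrier that comes to 35.0 kcal/mol in free energy (low modes after Grimme, 1 atm) above the separated molecules at ωB97M-V/def2-TZVP//B3LYP-D3(BJ)/def2-SVP in the gas phase.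

One choice remains. For dissolved molecules the standard state of a free energy is the reference concentration of each species, a fixed amount per volume in place of a fixed pressure. On that footing the harmonic treatment gives a barrier that comes to 32.3 kcal/mol in free energy (harmonic, 1 M) above the separated molecules at ωB97M-V/def2-TZVP//B3LYP-D3(BJ)/def2-SVP in the gas phase. The low-mode treatment gives a barrier that comes to 33.1 kcal/mol in free energy (low modes after Grimme, 1 M) above the separated molecules at ωB97M-V/def2-TZVP//B3LYP-D3(BJ)/def2-SVP in the gas phase.

From where is the climb counted? Up to this point the zero has been the separated molecules. The two partners also form a complex, and it offers a starting point of its own. Counted from it, the calculation has a barrier that comes to 23.9 kcal/mol in electronic energy above the complex of the two partners at ωB97M-V/def2-TZVP//B3LYP-D3(BJ)/def2-SVP in the gas phase. The free energy from the same zero shows a barrier that comes to 28.3 kcal/mol in free energy (harmonic, 1 atm) above the complex of the two partners at ωB97M-V/def2-TZVP//B3LYP-D3(BJ)/def2-SVP in the gas phase.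

How far apart do the two zeros lie? Counted from the complex of the two partners the barrier in electronic energy at B3LYP-D3(BJ)/def2-SVP in the gas phase is 4.1 kcal/mol higher than counted from the separated molecules. The depth of the complex is no sharp number here: in a double-zeta basis close partners borrow each other's basis functions, and that lowers both the complex and the transition state by a few kcal/mol against the separated molecules.

Where does the step lead? The path ends with a -62.3 kcal/mol reaction energy in electronic energy between the minima at the two ends of the path at ωB97M-V/def2-TZVP//B3LYP-D3(BJ)/def2-SVP in the gas phase. The step also shows a -60.9 kcal/mol reaction energy in electronic energy between the minima at the two ends of the path at B3LYP-D3(BJ)/def2-SVP in the gas phase. The two sides have a -65.3 kcal/mol reaction energy in electronic energy between the separate, relaxed molecules of the two sides at ωB97M-V/def2-TZVP//B3LYP-D3(BJ)/def2-SVP in the gas phase. The blind forecast of -47.0 kcal/mol for the reaction energy in electronic energy between the separate, relaxed molecules of the two sides at ωB97M-V/def2-TZVP//B3LYP-D3(BJ)/def2-SVP in the gas phase lies 18.3 kcal/mol over the calculated value.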